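The forecaster could see the structures and the bonds that change, and it could see no number of the calculation. The reaction as drawn is `C=C[N:8]=[N+:1]=[N-:4].COC(OC)[C:2](C)=[CH2:6]>>C=C[N:8]1[N:1]=[N:4][CH2:6][C@:2]1(C)C(OC)OC`. As drawn, from left to right, this step is a 1,3-dipolar cycloaddition of an azide to an alkene. Partner A is `C=C[N:8]=[N+:1]=[N-:4]`, which bears N1, N4 and N8, and partner B is `[CH2:6]=[C:2](C)C(OC)OC`, which bears C2 and C6.

What can be read off at once? In partner A the vinyl group stands on N8, and N4 is the terminal atom of the chain of three nitrogens. In partner B, C2 bears a methyl group and a dimethoxymethyl group, and C6 is a methylene end. N8-C2 and N4-C6 form, so a ring of five atoms closes. Three things then have to be known: how long the new bonds are at the transition state, how far the step has come there, and how high the barrier stands.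

What could structures alone support on these questions? The forecaster expected N4 to reach for the open methylene carbon and to lead the attack. It expected N4-C6 to be rather short at the transition state. The forecaster reasoned that the two groups on C2 would hold N8 off, so it expected N8-C2 to be clearly longer. The forecaster judged that the alkene lacked strong activation. It expected that lack and the load on C2 to push the barrier upward. The forecaster pictured both new bonds still stretched beyond their final lengths, and it pictured an alkene that had only begun to pyramidalize. It concluded that the transition state would be central.

Now the calculation, one question at a time. Is there one saddle point between the two sides, or something more involved? The path has a single stage, and its transition state has a single imaginary frequency of 349i cm-1.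

How far apart are the reacting atoms there? At the substituted carbon the optimised structure has N8-C2 measuring 2.20 Å at the transition state. The forecast of 2.35 Å for N8-C2 proved 0.15 Å too long, which counts as a hit. The methylene end shows N4-C6 measuring 2.12 Å. The forecast of 2.15 Å for N4-C6 proved 0.03 Å too long, which counts as a hit. What do the finished bonds measure, for comparison? Beside these lengths stand N8-C2 measuring 1.48 Å at the product end of the path and N4-C6 measuring 1.48 Å.

Distances alone leave open how much bonding has appeared, and a second measure is needed. The bond orders are of Wiberg's kind, in the IAO basis and the charges are IAO charges, at B3LYP-D3(BJ)/def2-SVP. The new bonds carry a bond order of 0.28 for N8-C2 at the transition state and a bond order of 0.38 for N4-C6. For the bonds already present in the two partners, the same structure has a bond order of 1.38 for N8-N1, a bond order of 1.53 for C2-C6 and a bond order of 2.09 for N1-N4. How far is that along the way from one end of the path to the other? N8-C2 stands at 29% of its change in bond order, and N4-C6 stands at 37% of its change in bond order. The two forming bonds have made 33% of their change in bond order on average, with a synchronicity of 0.88 at the transition state. The blind forecast that the transition state would be central does not hold: the transition state is early.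

What do the separate partners bring to the encounter? Partner A brings the HOMO of partner A at -6.6 eV at B3LYP-D3(BJ)/def2-SVP and the LUMO of partner A at -1.1 eV at B3LYP-D3(BJ)/def2-SVP. Partner B brings the HOMO of partner B at -6.9 eV at B3LYP-D3(BJ)/def2-SVP and the LUMO of partner B at 0.1 eV at B3LYP-D3(BJ)/def2-SVP. The gap from the HOMO of partner B to the LUMO of partner A at B3LYP-D3(BJ)/def2-SVP, 5.8 eV, is smaller than the gap from the HOMO of partner A to the LUMO of partner B at B3LYP-D3(BJ)/def2-SVP, 6.7 eV. Does any charge actually pass between them on the way up? Partner B has given up 0.09 e of charge at the transition state, and partner A has taken up 0.09 e of charge at the transition state.

Only now does energy enter, and its convention has to be fixed beforehand. Unless something else is named, an energy here is an electronic energy at ωB97M-V/def2-TZVP on geometries from B3LYP-D3(BJ)/def2-SVP in the gas phase and a barrier is counted from the separated molecules. What separates the two ends of the step? Between the two sides stands a reaction energy of -32.4 kcal/mol at ωB97M-V/def2-TZVP//B3LYP-D3(BJ)/def2-SVP in the gas phase, in electronic energy, between the separate, relaxed molecules of the two sides.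

What does it cost to bring the partners into their shapes at the transition state? The electronic distortion energy of partner B at B3LYP-D3(BJ)/def2-SVP in the gas phase, 8.2 kcal/mol, is smaller than that of partner A, 21.6 kcal/mol. And what comes back from their contact? The 21.6 kcal/mol of electronic energy to distort partner A, the 8.2 kcal/mol of electronic energy to distort partner B and the electronic interaction energy of -18.2 kcal/mol between them add up to the barrier of 11.6 kcal/mol in electronic energy above the separated molecules at B3LYP-D3(BJ)/def2-SVP in the gas phase.

One question remains, the height of the climb under the convention stated above. The calculation arrives at an 18.9 kcal/mol barrier at ωB97M-V/def2-TZVP//B3LYP-D3(BJ)/def2-SVP in the gas phase, in electronic energy, above the separated molecules. The blind forecast of 22.0 kcal/mol for the barrier in electronic energy above the separated molecules at ωB97M-V/def2-TZVP//B3LYP-D3(BJ)/def2-SVP in the gas phase proved 3.1 kcal/mol too high.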